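The case under discussion is `c1ccc(/[CH:9]=[CH:3]/[O:2][CH2:5][C:6]#[CH:1])nc1>>c1ccc([C@@H:9]([CH:1]=[C:6]=[CH2:5])[CH:3]=[O:2])nc1`. A pyridyl ring sits on C9, and the ring nitrogen stands next to the ring carbon that bears C9. C9 is joined by a double bond to C3, and C3 carries the ether oxygen O2. On the far side of O2 stands the methylene carbon C5, which is bonded to C6, and C6 is joined by a triple bond to the terminal carbon C1. In the product, C9 carries the pyridyl ring, the aldehyde carbon C3 and the allene end C1. Between the two sides, the C9-C1 bond forms and the O2-C5 bond breaks. C3-O2 rises to a double bond, C5-C6 rises to a double bond, C9-C3 drops to a single bond, and C6-C1 drops from triple to double. At the transition state the reacting atoms form a ring of six atoms.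

The step drawn here, read from left to right, is a propargyl Claisen-type [3,3]-sigmatropic rearrangement to an allene.

From the structures alone, one would expect two effects on the barrier. The forecaster reasoned that a linear alkyne must bend toward the allene geometry, which would make this case harder than its allyl counterpart. It reasoned that an aryl substituent at the bond-forming carbon would lower the barrier slightly. For the reaction energy, the forecaster argued that converting an enol ether into a carbonyl would be strongly favourable. Forming an allene in place of an alkyne should cost energy, and losing the conjugation of the double bond with the pyridyl ring should cost energy too. The forecaster concluded that the net step would be clearly downhill.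

What follows is electronic energy at ωB97M-V/def2-TZVP on geometries from B3LYP-D3(BJ)/def2-SVP in the gas phase wherever nothing else is named, with each barrier counted from the reactant at its lowest located minimum. The calculation places the saddle point at a barrier of 32.8 kcal/mol in electronic energy above the reactant at its lowest located minimum at ωB97M-V/def2-TZVP//B3LYP-D3(BJ)/def2-SVP in the gas phase. The blind forecast of 30.0 kcal/mol for the barrier in electronic energy above the reactant at its lowest located minimum at ωB97M-V/def2-TZVP//B3LYP-D3(BJ)/def2-SVP in the gas phase was 2.8 kcal/mol too low.

The same saddle point can be quoted in other kinds of energy. Zero-point energy enters next, and the count stands at a barrier of 30.7 kcal/mol in electronic energy with zero-point energy above the reactant at its lowest located minimum at ωB97M-V/def2-TZVP//B3LYP-D3(BJ)/def2-SVP in the gas phase. Enthalpy comes with a barrier of 30.5 kcal/mol in enthalpy above the reactant at its lowest located minimum at ωB97M-V/def2-TZVP//B3LYP-D3(BJ)/def2-SVP in the gas phase. The harmonic treatment of free energy yields a barrier of 31.2 kcal/mol in free energy (harmonic, 1 atm) above the reactant at its lowest located minimum at ωB97M-V/def2-TZVP//B3LYP-D3(BJ)/def2-SVP in the gas phase. Changing the standard state brings a barrier of 31.2 kcal/mol in free energy (harmonic, 1 M) above the reactant at its lowest located minimum at ωB97M-V/def2-TZVP//B3LYP-D3(BJ)/def2-SVP in the gas phase.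

The treatment of low modes after Grimme gives each vibration an entropy between that of a harmonic oscillator and that of a free rotor, nearer the rotor the softer the vibration, while zero-point energy and enthalpy stay harmonic. With that treatment the computed value is a barrier of 31.1 kcal/mol in free energy (low modes after Grimme, 1 atm) above the reactant at its lowest located minimum at ωB97M-V/def2-TZVP//B3LYP-D3(BJ)/def2-SVP in the gas phase. The change of standard state then brings a barrier of 31.1 kcal/mol in free energy (low modes after Grimme, 1 M) above the reactant at its lowest located minimum at ωB97M-V/def2-TZVP//B3LYP-D3(BJ)/def2-SVP in the gas phase.

There remains the question of where the count starts. The minimum at the reactant end of the path is a starting point of its own, and from it the calculation finds a barrier of 32.1 kcal/mol in electronic energy above the minimum at the reactant end of the path at ωB97M-V/def2-TZVP//B3LYP-D3(BJ)/def2-SVP in the gas phase.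

Now the destination of the step. The path closes with a -19.5 kcal/mol reaction energy in electronic energy between the minima at the two ends of the path at ωB97M-V/def2-TZVP//B3LYP-D3(BJ)/def2-SVP in the gas phase. The same two ends show a -19.1 kcal/mol reaction energy in electronic energy between the minima at the two ends of the path at B3LYP-D3(BJ)/def2-SVP in the gas phase. The two sides show a -18.7 kcal/mol reaction energy in electronic energy between the separate, relaxed molecules of the two sides at ωB97M-V/def2-TZVP//B3LYP-D3(BJ)/def2-SVP in the gas phase. The blind forecast of -13.0 kcal/mol for the reaction energy in electronic energy between the separate, relaxed molecules of the two sides at ωB97M-V/def2-TZVP//B3LYP-D3(BJ)/def2-SVP in the gas phase was 5.7 kcal/mol too high.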